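What could the forecaster see, and what not? It had the structures, the bonds that change, the level and the medium. It had no number from the calculation: every energy, length and charge lay out of its sight. The reaction as drawn is `C/[N:6]=[CH:3]/C.N/[CH:9]=[N:2]/O>>C[N:6]1[C@H:9](N)[N:2](O)[C@@H:3]1C`. Here partner A is `C/[CH:3]=[N:6]/C`, which bears C3 and N6, and partner B is `N/[CH:9]=[N:2]/O`, which bears N2 and C9. Partner A has a methyl group on C3 and another on N6, with a double bond between those two atoms. Partner B has an amino group on C9 and a hydroxyl group on N2, again with a double bond between them. In the product C3-N2 and N6-C9 are new bonds, C3-N6 drops to a single bond, and so does C9-N2. The four atoms now make a four-membered ring.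

What has to be settled from that drawing? Three things: how high the barrier stands, how long the two new bonds are at the saddle point, and where along the path that saddle point lies. The forecaster reasoned that orbital symmetry would disfavour a concerted joining of two such double bonds. It expected the saddle point to lie above those of six-electron cycloadditions. The forecaster judged C3 to be the electrophilic end of its double bond. It thought the amino group on C9 would make that carbon a poor electrophile. It reasoned that N2 would keep a lone pair to attack C3. The forecaster expected C3-N2 to be the short bond at the saddle point, and it expected N6-C9 to be still long. The forecaster concluded that the saddle point should be central, clearly like neither the reactants nor the product.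

Does a single saddle point connect the two ends? The optimised structure carries a single imaginary frequency of 1028i cm-1. The path has a single stage. How high does it stand? The level is M06-2X/def2-TZVP//B3LYP-D3(BJ)/def2-SVP in the gas phase and the energies are given in electronic energy, unless something else is named; a barrier is counted from the complex of the two partners. The calculation arrives at a 61.1 kcal/mol barrier in electronic energy above the complex of the two partners at M06-2X/def2-TZVP//B3LYP-D3(BJ)/def2-SVP in the gas phase. The blind forecast of 42.0 kcal/mol for the barrier in electronic energy above the complex of the two partners at M06-2X/def2-TZVP//B3LYP-D3(BJ)/def2-SVP in the gas phase came out 19.1 kcal/mol too low. And the far end of the path? The ring closes with a reaction energy in electronic energy between the minima at the two ends of the path at M06-2X/def2-TZVP//B3LYP-D3(BJ)/def2-SVP in the gas phase that comes to 2.8 kcal/mol.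

Now the distances, beginning from the finished ring, which has a C3-N2 distance of 1.48 Å at the product end of the path and an N6-C9 distance of 1.48 Å. What separates C3 from N2 at the saddle point? The optimised structure has a C3-N2 distance of 1.85 Å at the transition state. The forecast of 1.85 Å for C3-N2 came out exactly right, which counts as a hit. The other new bond needs its own answer, and the structure holds an N6-C9 distance of 2.13 Å. The forecast of 2.35 Å for N6-C9 came out 0.22 Å too long.

What moves along the imaginary mode? C3-N2 makes up 61% of the stretching of the two forming bonds in the imaginary mode, and N6-C9 makes up 39% of the stretching of the two forming bonds in the imaginary mode. Which way does charge go? The bond orders are of Wiberg's kind, in the IAO basis and the charges are IAO charges, at B3LYP-D3(BJ)/def2-SVP. For the partners, partner B has given up 0.21 e of charge at the transition state, and partner A has taken up 0.21 e of charge at the transition state. Among the frontier orbitals, the gap from the HOMO of partner B to the LUMO of partner A at B3LYP-D3(BJ)/def2-SVP, 5.8 eV, is smaller than the gap from the HOMO of partner A to the LUMO of partner B at B3LYP-D3(BJ)/def2-SVP, 7.6 eV.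

How far have the bonds changed at that point? The two new bonds show a bond order of 0.47 for C3-N2 at the transition state and a bond order of 0.27 for N6-C9. The two drawn double bonds stand at a bond order of 1.28 for C3-N6 and a bond order of 1.18 for C9-N2. Counted as progress, C3-N2 stands at 49% of its change in bond order, and N6-C9 stands at 29% of its change in bond order. The two forming bonds have made 39% of their change in bond order on average. The blind forecast that the transition state would be central does not hold: the transition state is early.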